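The bonds to be made in `CO[B:4](OC)[CH2:5][CH:2]=[CH2:6].[CH2:8]=[O:7]>>CO[B:4](OC)[O:7][CH2:8][CH2:6][CH:2]=[CH2:5]` are C6-C8 and B4-O7, and the bond to be broken is C5-B4. As drawn, from left to right, this step is an allylboration of an aldehyde. The boron compound `[CH2:6]=[CH:2][CH2:5][B:4](OC)OC` is a boronic ester: B4 carries two methoxy groups and an allyl chain bound through its methylene carbon C5, with the methine carbon C2 next along the chain and the terminal methylene carbon C6 double-bonded to C2. The partner `[CH2:8]=[O:7]` is formaldehyde, whose carbon C8 bears two hydrogens and is double-bonded to O7. The new bond C6-C8 joins the allyl terminus to the carbonyl carbon, and the new bond B4-O7 joins boron to the carbonyl oxygen. O7-C8 drops to a single bond, C6-C2 drops to a single bond, and C2-C5 rises to a double bond. In the product `[CH2:5]=[CH:2][CH2:6][CH2:8][O:7][B:4](OC)OC`, B4 bears three oxygen atoms, O7 among them, C8 and C6 are neighbouring methylene carbons, and C5 is a terminal methylene. At the saddle point the reacting atoms form a ring of six atoms, a boat. Geometries from B3LYP-D3(BJ)/def2-SVP; on them electronic energies in the gas phase, barriers from the separated molecules. At B3LYP-D3(BJ)/def2-SVP this step's barrier is 4.1 kcal/mol, at B3LYP-D3(BJ)/def2-TZVP 9.5 kcal/mol: a move by +5.4 kcal/mol. For that change the class's median is +6.6 kcal/mol over 56 steps computed alike; eight of ten lie between +5.6 kcal/mol and +8.1 kcal/mol; this step lies under the lower end of that span. The rule to carry over to a next step of this class computed alike: barrier at B3LYP-D3(BJ)/def2-SVP plus the class's median gives the barrier at B3LYP-D3(BJ)/def2-TZVP, within 1.5 kcal/mol for eight of ten or more of the steps counted. With nothing added this step's barriers at B3LYP-D3(BJ)/def2-SVP and at B3LYP-D3(BJ)/def2-TZVP lie 5.4 kcal/mol apart; once the median is added the distance is 1.2 kcal/mol (the sum: 10.7 kcal/mol): within the allowance; the allowance is the greater distance from the median to an end of the span, so a step past the end nearer the median may still lie within it. The 56 steps counted include this step.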